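`[H]/[N:6]=[NH+:9]/[CH2-:7].[H][H]>>[NH2:6][NH:9][CH3:7]`: I call it the first reaction. `[NH:12]=[CH2:4].O[N:5]=[N+:1]=[N-:2]>>O[N:5]1[NH:12][CH2:4][N:2]=[N:1]1`: I call it the second reaction. Of the dihydrogen addition to a charged carbon-nitrogen-nitrogen chain and the ring closure of a hydroxy azide with methanimine, which has the higher barrier in electronic energy, and what has become of the gap between them by the time I reach the free energy?

I start with the first reaction and read its molecules one by one. `[H]/[N:6]=[NH+:9]/[CH2-:7]` is a chain of three heavy atoms. C7 is a methylene end and carries a formal negative charge. N9 sits in the middle, bears one hydrogen and carries the formal positive charge. N6 is the other end, a doubly bonded nitrogen with one hydrogen. The charges cancel, so the molecule is neutral overall. The partner is `[H][H]`, dihydrogen, nothing but Ha and Hb. I commit to the bond changes. Ha-Hb breaks. C7-Hb forms at the carbon end. N6-Ha forms at the nitrogen end. N9-N6 is drawn double in the chain and drops to a single bond. C7, N9, N6, Ha and Hb are the reacting atoms, and at the transition state they form a ring of five atoms. The product `[NH2:6][NH:9][CH3:7]` is methylhydrazine. It is an open chain. C7 is now a methyl carbon, N6 is an amino nitrogen with two hydrogens, and the formal charges are gone. New at the end: a methyl group and an amino group. Gone: the dihydrogen molecule and the nitrogen-nitrogen double bond.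

I move to the second reaction. `[NH:12]=[CH2:4]` is methanimine. C4 is its methylene carbon, doubly bonded to N12, and N12 bears one hydrogen. `O[N:5]=[N+:1]=[N-:2]` is an azide with a hydroxyl group on N5. N1 is the middle nitrogen with the formal positive charge. N2 is the free end with the formal negative charge. Again I commit. C4-N2 forms. N5-N12 forms. C4-N12 drops to a single bond. N5-N1 drops to a single bond. N5, N1, N2, C4 and N12 are the reacting atoms, and at the transition state they form a ring of five atoms. The product is `O[N:5]1[NH:12][CH2:4][N:2]=[N:1]1`. I count its ring as drawn: five members, four nitrogens and one carbon. The hydroxyl group still stands on N5. N12 keeps its hydrogen and C4 keeps its two. The one double bond left in the ring lies between N1 and N2. The formal charges are gone here too.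

I put the drawings next to each other. Alike: each has a reacting chain of three heavy atoms with a formal plus in the middle and a formal minus at one end. Each has a partner with two reacting atoms. In each, two bonds form, one at either end of the three-atom chain, and the charges vanish. Each gives one neutral product. Unlike: dihydrogen has a single bond and nothing else, and it is split, so its two atoms end apart on an open chain. Methanimine has a double bond, its two atoms stay joined, and a ring remains. The chains differ in their atoms as well: carbon and two nitrogens in one, three nitrogens and a hydroxyl group in the other. Side by side, in the first reaction a hydrogen is among the atoms whose bonds form or break, in the second reaction none is; both start from two molecules and end as one.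

All barriers here stand at ωB97M-V/def2-TZVP on geometries from B3LYP-D3(BJ)/def2-SVP in the gas phase; each barrier is counted from the separated molecules. A frequency calculation at B3LYP-D3(BJ)/def2-SVP gives the zero-point and thermal terms; the temperature is 298.15 K. The first reaction's barrier in kcal/mol: electronic energy 17.1; with zero-point energy 20.6; enthalpy 18.5; free energy (harmonic, 1 atm) 27.6; free energy (low modes after Grimme, 1 M) 25.7. The second reaction's barrier in kcal/mol: electronic energy 20.6; with zero-point energy 23.1; enthalpy 21.6; free energy (harmonic, 1 atm) 35.0; free energy (low modes after Grimme, 1 M) 33.1. At 298.15 K a move of the standard state from 1 atm to 1 M takes 1.9 kcal/mol (RT ln 24.46) off both free-energy barriers: two molecules become one saddle point in each reaction. Apart from the standard state, the last step moves the first reaction's barrier by 0.0 and the second's by 0.0 kcal/mol: the low modes' treatment after Grimme.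

Now the dihydrogen addition against the ring closure: adding zero-point energy moves the second reaction's barrier by +2.5 and the first reaction's by +3.5 kcal/mol: the second reaction's step is the lower by 1.0 kcal/mol. Counting bonds to hydrogen off the drawings, I find that above 2,500 cm-1 the first reaction has five modes in the two separate molecules and four at the saddle point, the second four and four; in both the first count equals the number of bonds to hydrogen atoms. For the dihydrogen addition and for the ring closure in turn, the modes above 2,500 cm-1 move the first reaction's barrier by -6.3 and the second's by +0.2 kcal/mol: the first reaction's part is the lower by 6.5 kcal/mol; all other modes together move the first's by +9.8 and the second's by +2.3 kcal/mol. Against the run of pairs of this kind, of which 72 in 100 show it, the reaction with a hydrogen among the atoms whose bonds form or break does not have the lower zero-point step. I set the dihydrogen addition beside its kin: among the 124 reactions from two molecules with a hydrogen among the atoms whose bonds form or break, whose changing bonds close a ring of five, the zero-point step has a median of -0.4 and its first and last tenth at -1.8 and +2.8 kcal/mol: the first reaction's, +3.5 kcal/mol, lies above the last. Then the ring closure beside its own: +2.5 kcal/mol is the second reaction's zero-point step; the 528 reactions from two molecules with no hydrogen among the atoms whose bonds form or break have a median of +1.4, with the first tenth at +0.3 and the last at +2.2 kcal/mol: it lies above the last. My question on the dihydrogen addition and the ring closure comes due: in electronic energy the second reaction's barrier is the higher by 3.5 kcal/mol, in free energy (low modes after Grimme, 1 M) by 7.4 kcal/mol: the gap has grown by 3.9 kcal/mol.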